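Look at this reaction as drawn and ask which groups sit on the reacting atoms: `c1(c2nc(CC)n([C@@H](C)C3CC3)c2[n:6]cc1)-c1c(nc(OC)cc1)C.C[CH2:8][Br:5]>>C1(CC1)[C@H](C)n1c2[n+:6]([CH2:8]C)ccc(-c3ccc(OC)nc3C)c2nc1CC.[Br-:5]`. What sits on C8? A methyl group, two hydrogens and Br5. The substrate holds a six-membered ring fused to a five-membered ring, each with nitrogen in it. And what sits next to N6? On one side you find a ring carbon with one hydrogen, and on the other a ring-fusion carbon. That fusion carbon is joined to a ring nitrogen, which bears a carbon with a methyl group and a cyclopropyl ring.

Which bonds must change? N6-C8 forms and C8-Br5 breaks, so the substrate and the bromoethane give a ring cation and bromide. The drawing shows a halide displacement at carbon by the ring nitrogen of a pyridine-type heteroarene.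

What would you expect from these structures alone? The forecaster reasoned that two neutral partners would form a separated pair of charges, with only their mutual attraction to help. It argued that the fused ring and the aryl substituent would make N6 a somewhat better nucleophile than plain pyridine. The forecaster judged that the branched group near N6 would hinder the approach and cost some energy. It expected the methyl group on C8 to hinder the backside approach too. The forecaster assumed a methyl halide as its reference for the barrier and added these costs. It reasoned that bromide would need considerable separation to carry its charge. It expected the group near N6 to keep the forming bond slightly long.

Now the transition state: how long are the two bonds? The optimised structure has 1.98 Å for N6-C8 and 2.55 Å for C8-Br5 in the transition state. For comparison, the computation finds C8-Br5 of length 1.96 Å at the reactant end of the path and N6-C8 measuring 1.49 Å at the path's end. On the forming bond, the blind forecast of 2.03 Å for N6-C8 in the transition structure is 0.05 Å longer than the calculated value. The guess of 2.50 Å for C8-Br5 is 0.05 Å shorter than the calculated value.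

What angle do the three reacting atoms make? The saddle point shows N6-C8-Br5 at 160° in the transition structure.

Next, the electrons. Charges and Wiberg bond orders were computed with GFN2-xTB. How far has each bond changed? The saddle point has an N6-C8 bond order of 0.36 in the transition state and a C8-Br5 bond order of 0.50. Which partner gives electrons? The substrate has given up charge at the saddle point, and the bromoethane has taken up charge at the saddle point.

Finally, how large is the barrier? Gas-phase free energy (298 K and 1 atm, low modes treated after Grimme) is meant, counted from the complex of the two partners, unless said otherwise. Energies and geometries come from OrbMol v2, which is a neural network potential. The computation finds a 39.1 kcal/mol barrier. The blind guess of 28.0 kcal/mol for the barrier lies 11.1 kcal/mol under the calculated value. A single starting conformer stands behind the barrier. The potential mimics ωB97M-V with def2-TZVPD.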